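One bond has to be made and one broken outright in `F[c:1]1[c:12]([O:2][CH2:4][CH:6]=[CH2:5])[cH:13][cH:7][cH:8][cH:11]1>>F[C@:1]1([CH2:5][CH:6]=[CH2:4])[C:12](=[O:2])[CH:13]=[CH:7][CH:8]=[CH:11]1`: C1-C5 forms and O2-C4 breaks. C1 is the ring carbon that carries fluorine, C5 is the methylene end of the allyl group, and O2 is the ether oxygen between C12 and C4.

How are these two bonds connected? Walk along the chain: C1 is joined to C12, C12 to O2, O2 to C4, C4 to C6 and C6 to C5. The new bond C1-C5 closes this chain of six atoms, and O2-C4, at its centre, is lost.

What becomes of the allyl group? As drawn, its double bond lies between C6 and C5. C6-C5 drops to a single bond and C4-C6 rises to a double bond. The group stays in the molecule but is now held through C5, and C4 becomes its new methylene end.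

What becomes of the oxygen? C12-O2 rises to a double bond, and C12 becomes the carbon of a ketone.

And the ring? The reactant has a benzene ring, and the six carbons remain a ring in the product. C1-C12, C11-C1, C12-C13 and C7-C8 drop to single bonds, and C13-C7 and C8-C11 rise to double bonds. The product `[CH2:4]=[CH:6][CH2:5][C@:1]1(F)[CH:11]=[CH:8][CH:7]=[CH:13][C:12]1=[O:2]` is a cyclohexadienone, and C1 in it carries fluorine and the allyl group, with no hydrogen.

What shape do the reacting atoms take at the saddle point? The calculation finds a chair, in the ring of C1, C12, O2, C4, C6 and C5.

How high is the barrier to this chair?

Each number in a solvent rests on single points at the gas-phase geometries, in electronic energy at B3LYP-D3(BJ)/def2-SVP, and is set against the gas phase; the barrier is counted from the minimum at the reactant end of the path; up to 0.5 kcal/mol counts as about the same. For this chair the calculation gives a barrier of 32.4 kcal/mol in the gas phase. For acetonitrile, the conductor-like model lowers the barrier by 2.1 kcal/mol; SMD lowers it by 1.9 kcal/mol. For toluene, the conductor-like model lowers the barrier by 1.1 kcal/mol; SMD lowers it by 1.0 kcal/mol. In the conductor-like model the barrier comes out 1.0 kcal/mol lower in acetonitrile than in toluene.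

Charges are IAO charges. The labelled atoms are the ring carbons C1, C12, C13, C7, C8 and C11, the ether oxygen O2, and the allyl carbons C4, C6 and C5; at them C1-C5 forms, O2-C4 breaks, and the order changes in C12-O2, C4-C6, C1-C12, C6-C5, C11-C1, C12-C13, C13-C7, C7-C8 and C8-C11. The labelled atoms bear 0.24 e more charge, whatever its sign, at the transition state than at the reactant end of the path. Take 100 steps computed alike whose labelled atoms bear over 0.10 e more charge, signs aside, at the transition state: acetonitrile in the conductor-like model lowers the barrier in 64 of them, leaves it about the same in 20 and raises it in 16; this step is among the 64 with the lower barrier; in SMD acetonitrile lowers this step's barrier.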